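`C[N@@+:6](CC#N)([CH2:3][C:9]#[CH:1])[O-:5]>>C[N:6](CC#N)[O:5][CH:1]=[C:9]=[CH2:3]`

`C[N@+:6](c1ccco1)([CH2:3][C:9]#[CH:1])[O-:5]>>C[N:6](c1ccco1)[O:5][CH:1]=[C:9]=[CH2:3]`

The pair shown is made of two reactions of a single class: each time, from left to right as drawn, a [2,3] shift of propargylamine N-oxides to O-allenyl hydroxylamines.

One group separates the two: the substituent on N6, a cyanomethyl group in the cyanomethyl member and a 2-furyl group in the 2-furyl member. Cyanomethyl here is a methylene carrying a cyano group, and that methylene is the atom attached to nitrogen. The 2-furyl group is a five-membered ring with one ring oxygen, attached through the carbon beside that oxygen.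

Left-hand side, both members: N6 carries a formal positive charge, O5 a formal negative charge, and a three-carbon chain hangs from N6 through C3, running on to C9 and the alkyne end C1. Right-hand side, both members: a neutral N6 and an allene on oxygen, with C1 as the allene end attached to O5 and C3 as the terminal methylene.

C1-O5 forms as a new bond, and C3-N6 breaks. Within the chain, C1-C9 is drawn triple on the left and double on the right, and C9-C3 is drawn single on the left and double on the right.

On the left, the changed group sits on N6, an atom of the bond that breaks, next to C3. On the right, it sits on N6 next to O5, which holds the new bond.

Only the level changes; the reaction energies stay electronic and in the gas phase; at neither level is a structure relaxed again: reactants and products stand as optimised at B3LYP-D3(BJ)/def2-SVP; a difference of 1.0 kcal/mol or less is too close to call; above that, the lower reaction energy is the more negative or less positive one; for both members the reaction energy is taken between the reactant and the product, each at its lowest located minimum, right-hand side less left-hand side.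

Taken at B3LYP-D3(BJ)/def2-SVP, the reaction energy is -23.4 kcal/mol in the cyanomethyl member's case and -27.4 kcal/mol in the 2-furyl member's: a difference of 4.0 kcal/mol, and the 2-furyl member lies lower.

For the reaction energy at B3LYP-D3(BJ)/def2-TZVP the calculation returns -19.2 kcal/mol for the cyanomethyl member and -22.6 kcal/mol for the 2-furyl member, so that the 2-furyl member lies 3.4 kcal/mol lower.

The difference, the 2-furyl member's reaction energy less the cyanomethyl member's, is itself a reaction energy: that of a formal exchange, the 2-furyl member's reaction run forwards and the cyanomethyl member's run backwards.

The cyanomethyl member's reaction energy shifts by +4.2 kcal/mol between B3LYP-D3(BJ)/def2-SVP and B3LYP-D3(BJ)/def2-TZVP; the 2-furyl member's shifts by +4.8 kcal/mol: the difference goes from -4.0 kcal/mol to -3.4 kcal/mol, a change of 0.6 kcal/mol.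

The count for this class covers 46 pairs built from 36 reactions: the median shift of a reaction energy is 4.8 kcal/mol in size, the median change of a difference 0.1 kcal/mol; eight in ten differences change by 0.5 kcal/mol or less; for the 25 pairs that can be ranked at B3LYP-D3(BJ)/def2-SVP, the ranking at B3LYP-D3(BJ)/def2-TZVP is the same in 23, reversed in none and too close to call in 2; the pairs counted for the class include this pair.

For a pair of the class that was not counted, estimate the difference at B3LYP-D3(BJ)/def2-TZVP by the one at B3LYP-D3(BJ)/def2-SVP; eight times out of ten the two lie within 0.5 kcal/mol; the lower member stays the lower in 23 of 25 pairs that can be ranked; one reaction energy alone shifts by 4.8 kcal/mol in the median, at least double the 0.1 kcal/mol of a difference; agreement between the two settings is counted; the accuracy of either level is a separate matter.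

For this pair the rule is off by 0.6 kcal/mol, a miss outside the 0.5 kcal/mol that covers eight pairs in ten; and the 2-furyl member keeps the lower reaction energy from B3LYP-D3(BJ)/def2-SVP to B3LYP-D3(BJ)/def2-TZVP.

How often such an estimate holds was counted on some computed cases of the class; for further cases it may hold less often.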